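`C1CC12[CH:8]=[CH:6][CH:2]=[CH:3]2.C/[CH:9]=[CH:7]/C=O>>C[C@H:9]1[C@@H:8]2C3(CC3)[C@@H:3]([CH:2]=[CH:6]2)[C@@H:7]1C=O`

`C1CC12[CH:8]=[CH:6][CH:2]=[CH:3]2.C/[CH:9]=[CH:7]/C#N>>C[C@H:9]1[C@@H:8]2C3(CC3)[C@@H:3]([CH:2]=[CH:6]2)[C@@H:7]1C#N`

The two reactions shown share their class: either one, taken from left to right as drawn, is a Diels-Alder reaction.

Same in both: the diene on the left-hand side, a five-membered ring with double bonds C8-C6 and C2-C3. Its fifth ring carbon, bonded to C8 and C3, is also a corner of a three-membered ring. The second molecule on the left is an open chain with a trans double bond C9-C7 and a methyl group on C9. On the right, each member has one molecule, the adduct of those two.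

Bond changes, identical for the formyl member and the cyano member: two bonds form, C8-C9 and C3-C7, and they close a new six-membered ring of C8, C9, C7, C3, C2 and C6. The shared ring carbon now bridges C8 and C3. Three double bonds are gone: C8-C6, C2-C3 and C9-C7 each drops to a single bond. C6-C2 rises to a double bond.

The one change of group is on C7: a formyl group in the formyl member, a cyano group in the cyano member. On the left, that group stands directly on C7, an atom of the double bond C9-C7. On the right, it stands directly on C7 again, now a ring atom carrying the new bond C3-C7.

The same structures, those optimised at B3LYP-D3(BJ)/def2-SVP, are used at both levels; a difference of 1.0 kcal/mol or less is too close to call; above that, the lower reaction energy is the more negative or less positive one; right-hand side less left-hand side, taken between the separate, relaxed molecules of the two sides: that is either member's reaction energy; what is compared throughout is the electronic reaction energy in the gas phase.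

At B3LYP-D3(BJ)/def2-SVP, -20.0 kcal/mol is computed as the reaction energy of the formyl member, -22.5 kcal/mol as that of the cyano member; the cyano member's reaction energy is the lower of the two, by 2.5 kcal/mol.

For the reaction energy at B3LYP-D3(BJ)/def2-TZVP the calculation returns -11.9 kcal/mol for the formyl member and -15.7 kcal/mol for the cyano member; the cyano member's reaction energy is the lower of the two, by 3.8 kcal/mol.

The difference, the cyano member's reaction energy less the formyl member's, is itself a reaction energy: that of a formal exchange, the cyano member's reaction run forwards and the formyl member's run backwards.

From B3LYP-D3(BJ)/def2-SVP to B3LYP-D3(BJ)/def2-TZVP, +8.1 kcal/mol is the shift of the formyl member's reaction energy and +6.8 kcal/mol that of the cyano member's; the difference was -2.5 kcal/mol and becomes -3.8 kcal/mol: a change of 1.3 kcal/mol.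

From 3,825 reactions of this class 3,580 pairs were formed and counted: one reaction energy shifts by 7.7 kcal/mol and a pair's difference by 0.4 kcal/mol (median sizes); in eight pairs out of ten the difference changes by 0.9 kcal/mol at most; ranking is possible at B3LYP-D3(BJ)/def2-SVP for 2,304 pairs: at B3LYP-D3(BJ)/def2-TZVP the ranking comes out the same in 2,049, opposite in 27, too close to call in 228; that count includes this pair.

For a pair of the class that was not counted, the difference at B3LYP-D3(BJ)/def2-TZVP can be put equal to the one at B3LYP-D3(BJ)/def2-SVP, a rule that is off by 0.9 kcal/mol or less eight times out of ten; the ranking is kept in 2,049 of 2,304 ranked pairs; the 0.4 kcal/mol of a difference compares with 7.7 kcal/mol for a reaction energy on its own: at least double; what is measured is the change of level, not the error of either level.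

This pair's own difference changes by 1.3 kcal/mol between the two settings, outside the rule's 0.9 kcal/mol; and the cyano member keeps the lower reaction energy from B3LYP-D3(BJ)/def2-SVP to B3LYP-D3(BJ)/def2-TZVP.

How often such an estimate holds was counted on some computed cases of the class; for further cases it may hold less often.

For steps of this kind the more reliable ωB97M-V/def2-TZVP puts the reaction energy about 10 kcal/mol lower than B3LYP-D3(BJ)/def2-TZVP does.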